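`C/[CH:1]=[N+:2](/C)[O-:8].CS(=O)(=O)[C:4]#[N:3]`

The ring in which the bonds change has five atoms, C1, N2, O8, C4 and N3, and they come from two molecules: `C/[CH:1]=[N+:2](/C)[O-:8].CS(=O)(=O)[C:4]#[N:3]>>CS(=O)(=O)[C:4]1=[N:3][C@@H:1](C)[N:2](C)[O:8]1`. One molecule is a nitrone. Its carbon C1 carries a hydrogen and a methyl group and is double-bonded to N2; N2 carries a second methyl group, a formal positive charge and the oxygen O8, which has a formal negative charge. The other molecule is methanesulfonyl cyanide. Its cyano carbon C4 is triple-bonded to N3 and singly bonded to the sulfur of the methylsulfonyl group. Two bonds form in this step, both between the molecules: N3 attaches to C1 in the new bond C1-N3, and O8 attaches to C4 in the new bond O8-C4. At the same atoms, C1-N2 drops to a single bond and N3-C4 drops to a double bond. What is new in the product is a neutral five-membered ring. The formal charges on N2 and O8 are gone from it. C1 now bears N3 beside its hydrogen and methyl group, and C4 now bears O8 beside the sulfonyl group.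

32 reactions that we have computed ourselves make up a card (a summary in numbers, counted over reactions of one class) of this reaction's class: each is, as drawn, a 1,3-dipolar cycloaddition of a nitrone to a nitrile; they all pair a nitrone with a cyanoformate ester, a carbamoyl cyanide, a sulfonyl cyanide or an N,N-disubstituted cyanamide. Measured from the separated molecules, every barrier here is an electronic energy at ωB97M-V/def2-TZVP//B3LYP-D3(BJ)/def2-SVP in the gas phase. With 7.8 kcal/mol as their median, eight of ten of the card's barriers fall between 3.2 kcal/mol and 12.9 kcal/mol. With each member left out in turn, the median of the others misses its barrier by 3.6 kcal/mol on the mean and comes within two kcal/mol for 19% of them. Made without this reaction, the estimate is 8.3 kcal/mol. The barrier that the calculation finds for this reaction is 4.3 kcal/mol. This barrier lies inside the span in which eight of ten of the card's barriers lie. The estimate missed by 4.0 kcal/mol, too high; that is about as large as the card's mean error of 3.6 kcal/mol. At the saddle point, for C1-N3 eight of ten of the card's reactions have 1.98 Å to 2.14 Å, the card estimates 2.06 Å, and the calculation gives 2.12 Å; for O8-C4 eight of ten of the card's reactions have 1.76 Å to 1.98 Å, the card estimates 1.83 Å, and the calculation gives 1.80 Å.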